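In the reaction as drawn, `C[C:8](=[CH2:1])[CH-:5][N+:2]#[C:9]c1ccc(C(F)(F)F)cc1>>C[C:8]1=[CH:5][N:2]=[C:9](c2ccc(C(F)(F)F)cc2)[CH2:1]1`, C9 carries a phenyl ring with a trifluoromethyl group at the position opposite the bond to C9, C8 carries a methyl group, and C1 is an unsubstituted methylene end. The step drawn here, read from left to right, is a 1,5-electrocyclisation of a C-vinyl nitrile ylide. The reactant, `[CH2:1]=[C:8](C)[CH-:5][N+:2]#[C:9]c1ccc(C(F)(F)F)cc1`, is an open chain whose backbone runs C1, C8, C5, N2, C9. It holds a carbon-carbon double bond at C8-C1 and a triple bond at C9-N2. Its formal charges are drawn as a positive one on N2 and a negative one on C5, and the molecule as a whole is neutral. The product, `C[C:8]1=[CH:5][N:2]=[C:9](c2ccc(C(F)(F)F)cc2)[CH2:1]1`, is a neutral five-membered ring with one nitrogen atom and two ring double bonds, and it bears no formal charges. One new bond appears on the product side: C9-C1 forms between the two ends of the chain and closes the ring. No bond between labelled atoms breaks. C8-C1 drops to a single bond. C5-C8 rises to a double bond. C9-N2 drops to a double bond. The aryl ring stands directly on C9, one of the two atoms of the new bond. The methyl group on C8 stands one atom away from that bond, on the carbon next to C1. For both reaction energies the reactant side's energy is taken off the product side's: a difference between the reactant and the product, each at its lowest located minimum; the geometries, the harmonic frequencies and the energies all come from one level, B3LYP-D3(BJ)/def2-SVP in the gas phase; in this class one molecule becomes another. In electronic energy the reaction energy is -43.4 kcal/mol, with zero-point energy -41.5 kcal/mol: this step's correction comes to +1.9 kcal/mol. The correction is a change in zero-point energy, the energy that every vibration keeps even at absolute zero: no molecule is gained or lost here, so the correction reflects stiffer or softer vibrations, not more or fewer of them. Over 14,077 computed steps of every class in which one molecule becomes another (up to 26 non-hydrogen atoms), the corrections have their median at 0.0 kcal/mol; -0.9 kcal/mol to +1.8 kcal/mol holds four in five; so a step of no known class is estimated by its electronic reaction energy unchanged, with 1.8 kcal/mol as the margin. Within the class, over 99 counted steps, the correction has its median at +1.9 kcal/mol; +1.6 kcal/mol to +2.1 kcal/mol holds four of five; the step told here stands inside that range. The class's rule gives a further step's reaction energy with zero-point energy as its electronic reaction energy plus 1.9 kcal/mol, give or take 0.3 kcal/mol (how far that range reaches from its median); the margins told here describe the correction's spread, not the reaction energy's accuracy. On this step the coarser rule adds nothing: -43.4 kcal/mol against -41.5 kcal/mol computed, 1.9 kcal/mol apart, outside the coarser rule's margin of 1.8 kcal/mol. The class's rule on this step: -43.4 kcal/mol plus 1.9 kcal/mol gives -41.5 kcal/mol, which is the computed value to the tenth; on this step the class's rule is the closer of the two. On the same geometries the more reliable ωB97M-V/def2-TZVP gives this step an electronic reaction energy of -50.8 kcal/mol.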